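Two bonds have to break in `C[C@H:9]1[C:7](=[O:8])[CH2:6][CH:2]=[C:5]1c1ccoc1>>C/[CH:9]=[C:5](/c1ccoc1)[CH:2]=[CH2:6].[C-:7]#[O+:8]`: C9-C7 and C6-C7, the two ring bonds at the carbonyl carbon C7. None has to form. C7 leaves the five-membered ring with O8 as carbon monoxide. What remains is an open chain of C9, C5, C2 and C6, with the methyl group on C9 and the furan ring on C5. Along that chain C9-C5 rises to a double bond, C2-C6 rises to a double bond, and C5-C2 drops to a single bond, while in the carbon monoxide C7-O8 rises to a triple bond.

The step drawn here, read from left to right, is a cheletropic loss of carbon monoxide from a cyclic ketone to a diene.

The saddle point and the minima on both sides were optimised at B3LYP-D3(BJ)/def2-SVP, and every other level named in this text is a single point on those geometries. Three things are open. How high is the saddle point above the ketone? What do the other levels give for the energy of this step? By how much does each of them differ from the level of the optimisation?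

An energy scale is needed from here on. What follows is electronic energy at B3LYP-D3(BJ)/def2-SVP in the gas phase wherever nothing else is named, with each barrier counted from the reactant at its lowest located minimum.

How high, then, is the saddle point at the level that located it? The calculation gives a barrier of 57.6 kcal/mol in electronic energy above the reactant at its lowest located minimum at B3LYP-D3(BJ)/def2-SVP in the gas phase.

What do the four single points make of the same saddle point? The first returns a barrier of 56.5 kcal/mol in electronic energy above the reactant at its lowest located minimum at B3LYP/6-31G(d)//B3LYP-D3(BJ)/def2-SVP in the gas phase. The second yields a barrier of 57.9 kcal/mol in electronic energy above the reactant at its lowest located minimum at M06-2X/def2-TZVP//B3LYP-D3(BJ)/def2-SVP in the gas phase. The third comes out with a barrier of 64.6 kcal/mol in electronic energy above the reactant at its lowest located minimum at PBE0-D3(BJ)/def2-SVP//B3LYP-D3(BJ)/def2-SVP in the gas phase. The fourth arrives at a barrier of 62.0 kcal/mol in electronic energy above the reactant at its lowest located minimum at ωB97X-D/def2-TZVP//B3LYP-D3(BJ)/def2-SVP in the gas phase.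

Now the other end of the step: what separates the ketone from the diene and carbon monoxide once the two products stand apart? The step has a reaction energy in electronic energy between the separate, relaxed molecules of the two sides at B3LYP-D3(BJ)/def2-SVP in the gas phase that comes to 32.1 kcal/mol. The single points, taken in the same order, begin with a reaction energy in electronic energy between the separate, relaxed molecules of the two sides at B3LYP/6-31G(d)//B3LYP-D3(BJ)/def2-SVP in the gas phase that comes to 27.9 kcal/mol. Next comes a reaction energy in electronic energy between the separate, relaxed molecules of the two sides at M06-2X/def2-TZVP//B3LYP-D3(BJ)/def2-SVP in the gas phase that comes to 25.7 kcal/mol. The third entry is a reaction energy in electronic energy between the separate, relaxed molecules of the two sides at PBE0-D3(BJ)/def2-SVP//B3LYP-D3(BJ)/def2-SVP in the gas phase that comes to 42.1 kcal/mol. The fourth is a reaction energy in electronic energy between the separate, relaxed molecules of the two sides at ωB97X-D/def2-TZVP//B3LYP-D3(BJ)/def2-SVP in the gas phase that comes to 29.8 kcal/mol.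

That leaves the gap between each single point and the barrier of the optimisation, taken once more in the same order. Set against B3LYP-D3(BJ)/def2-SVP, B3LYP/6-31G(d)//B3LYP-D3(BJ)/def2-SVP lowers the barrier, counted from the reactant at its lowest located minimum, by 1.1 kcal/mol, both in electronic energy in the gas phase. Next, set against B3LYP-D3(BJ)/def2-SVP, M06-2X/def2-TZVP//B3LYP-D3(BJ)/def2-SVP moves the barrier, counted from the reactant at its lowest located minimum, by 0.3 kcal/mol, which counts as about the same, both in electronic energy in the gas phase. Then, set against B3LYP-D3(BJ)/def2-SVP, PBE0-D3(BJ)/def2-SVP//B3LYP-D3(BJ)/def2-SVP raises the barrier, counted from the reactant at its lowest located minimum, by 7.0 kcal/mol, both in electronic energy in the gas phase. And for the fourth single point, set against B3LYP-D3(BJ)/def2-SVP, ωB97X-D/def2-TZVP//B3LYP-D3(BJ)/def2-SVP raises the barrier, counted from the reactant at its lowest located minimum, by 4.5 kcal/mol, both in electronic energy in the gas phase.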